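What can be read off before any number? The nitrile oxide `[O-:1][N+:5]#[C:9]C(F)(F)F` carries a trifluoromethyl group on C9 and ends in O1. Its partner is a five-membered ring ketone, `C[C:7]1=[CH:2]CCC1=O` with a methyl group on C7 or `CO[C:7]1=[CH:2]CCC1=O` with a methoxy group on C7. In both, C7 is double-bonded to C2 and joined to the ring carbon of the ketone. C9-C2 forms and O1-C7 forms, and C9, N5, O1, C7 and C2 end up in a new five-membered ring. The changed group stands on C7, an atom that gains a bond.

What should that group do? The forecaster reasoned that the trifluoromethyl group would make the dipole strongly electrophilic. It expected C9 to seek electron density from C2. The forecaster judged the methyl group a weak donor. A methoxy group on C7 should feed a lone pair into the double bond and enrich C2. The forecaster thought the oxygen lone pair would also steady positive character developing at C7. It reasoned that this donation would outweigh the withdrawing pull of the methoxy oxygen. The forecaster expected the methoxy member to have the lower barrier and guessed a size for the gap.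

The level is ωB97M-V/def2-TZVP//B3LYP-D3(BJ)/def2-SVP in the gas phase and the energies are given in electronic energy, unless something else is named; a barrier is counted from the separated molecules. On the direction of the effect, the blind forecast that the methoxy member would have the lower barrier holds: the barrier in electronic energy above the separated molecules at ωB97M-V/def2-TZVP//B3LYP-D3(BJ)/def2-SVP in the gas phase for the methoxy member, 9.7 kcal/mol, is lower than that for the methyl member, 12.2 kcal/mol. The blind forecast of 2.0 kcal/mol for the gap by which the methoxy member would lie below the other, both barriers taken in electronic energy above the separated molecules at ωB97M-V/def2-TZVP//B3LYP-D3(BJ)/def2-SVP in the gas phase, came out 0.5 kcal/mol too small, which counts as a hit. The barrier in electronic energy above the separated molecules at ωB97M-V/def2-TZVP//B3LYP-D3(BJ)/def2-SVP in the gas phase of the methoxy member lies 2.5 kcal/mol below that of the methyl member. Does the order of the barriers hang on the functional? The barrier in electronic energy above the separated molecules at B3LYP-D3(BJ)/def2-SVP in the gas phase for the methoxy member, 1.7 kcal/mol, is lower than that for the methyl member, 6.2 kcal/mol.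

What has to be known next is how each transition state is built. By bond order is meant the Wiberg bond order in the IAO basis, by charge the IAO charge, at B3LYP-D3(BJ)/def2-SVP. The group stands on C7. The bond to ask about now is O1-C7, the new bond on that atom. How far has it come? The share of its change in bond order that O1-C7 has made at the transition state of the methyl member, 16%, is larger than that at the transition state of the methoxy member, 10%. And set against the other new bond? C9-C2 is further along than O1-C7 at the transition state of the methoxy member. Across the pair, the two members are about the same in the share of its change in bond order that C9-C2 has made and the charge on C9, all at the transition state. Where on the path do these structures stand? The transition state is early in both members. And where does the step end? The reaction energy in electronic energy between the separate, relaxed molecules of the two sides at ωB97M-V/def2-TZVP//B3LYP-D3(BJ)/def2-SVP in the gas phase for the methyl member, -50.5 kcal/mol, is higher than that for the methoxy member, -52.7 kcal/mol.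

That leaves the charges on the reacting atoms, beginning with the atom that carries the group. The charge on C7 at the transition state of the methyl member, 0.00 e, is more negative than that at the transition state of the methoxy member, 0.17 e. At its neighbour in the ring, the charge on C2 at the transition state of the methyl member, -0.13 e, is more positive than that at the transition state of the methoxy member, -0.17 e. At the oxygen end of the dipole, the charge on O1 at the transition state of the methoxy member, -0.32 e, is more negative than that at the transition state of the methyl member, -0.27 e. Does the charge on O1 go along with the barrier here? In this pair the lower barrier in electronic energy above the separated molecules at ωB97M-V/def2-TZVP//B3LYP-D3(BJ)/def2-SVP in the gas phase goes with the more negative charge on O1 at the transition state.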